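`C=C/[CH:6]=[CH:3]\[CH:9]=[CH:4]/[CH2:8]C1CCC1>>C=C[CH2:6]/[CH:3]=[CH:9]\[CH:4]=[CH:8]\C1CCC1`

`C=C/[CH:6]=[CH:3]\[CH:9]=[CH:4]/[CH2:8]c1ccc([N+](=O)[O-])cc1>>C=C[CH2:6]/[CH:3]=[CH:9]\[CH:4]=[CH:8]\c1ccc([N+](=O)[O-])cc1`

The two reactions drawn here belong to one class: read from left to right, each is a [1,5]-sigmatropic hydrogen shift.

Common to the cyclobutyl member and the 4-nitrophenyl member is an open chain of seven carbon atoms, a triene. A vinyl group stands on C6. C6-C3 and C9-C4 are drawn as double bonds, with C9-C3 as the single bond between them, and C8-C4 links this stretch to C8, the saturated carbon at the end of the chain. In each reactant C8 bears H8 and one further hydrogen. H8-C8 breaks and H8-C6 forms. C9-C3 rises to a double bond, C8-C4 rises to a double bond, C3-C6 drops to a single bond and C4-C9 drops to a single bond.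

The two members differ in one group, the substituent on C8, an atom that loses a bond. The cyclobutyl group is a saturated ring of four carbon atoms. The 4-nitrophenyl group is a benzene ring with a nitro group at the position opposite its point of attachment. In both members a ring carbon is bonded directly to C8, and the nitro group stands further off, on the far side of its ring.

Each product is again an open chain. C6 is now a methylene carbon bearing the former H8 and the vinyl group, and the diene from C3 to C8 ends at C8, which carries the cyclobutyl group in one product and the 4-nitrophenyl group in the other.

Both members' barriers are counted from the reactant at its lowest located minimum; all barriers here are electronic energies in the gas phase; no lower barrier is named where the two lie within 1.0 kcal/mol; the geometries come from B3LYP-D3(BJ)/def2-SVP for both levels.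

For the cyclobutyl member the barrier at B3LYP-D3(BJ)/def2-SVP is 39.7 kcal/mol, for the 4-nitrophenyl member it is 35.7 kcal/mol, a gap of 4.0 kcal/mol with the 4-nitrophenyl member as the lower.

The barriers at ωB97M-V/def2-TZVP are 41.9 kcal/mol for the cyclobutyl member and 38.9 kcal/mol for the 4-nitrophenyl member; the 4-nitrophenyl member's is the lower by 3.0 kcal/mol.

Between B3LYP-D3(BJ)/def2-SVP and ωB97M-V/def2-TZVP the two barriers move by +2.2 kcal/mol (the cyclobutyl member) and +3.2 kcal/mol (the 4-nitrophenyl member): the gap (the 4-nitrophenyl member's barrier less the cyclobutyl member's) goes from -4.0 kcal/mol to -3.0 kcal/mol and so moves by 1.0 kcal/mol.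

For the 243 pairs counted in this class, which 139 reactions make up, by size, the median move is 2.5 kcal/mol for a barrier and 0.6 kcal/mol for a gap, and eight gaps of ten move by 1.0 kcal/mol or less; where the gap is called at B3LYP-D3(BJ)/def2-SVP, in 113 pairs, the order holds at ωB97M-V/def2-TZVP in 89, turns in none and is too close to call in 24; the class's count takes in this pair too.

For a further pair of this class, the estimate of the gap at ωB97M-V/def2-TZVP is the gap at B3LYP-D3(BJ)/def2-SVP, to within 1.0 kcal/mol in eight cases of ten; the barriers themselves move at least twice as far: 2.5 kcal/mol in the median against 0.6 kcal/mol; none of these numbers says how accurate either level is.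

With 1.0 kcal/mol, the move of this pair's gap lies within the allowance of 1.0 kcal/mol; and the order stands: the lower barrier is the 4-nitrophenyl member's at B3LYP-D3(BJ)/def2-SVP and at ωB97M-V/def2-TZVP.

How often such an estimate holds was counted on some computed cases of the class; for further cases it may hold less often.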